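Notes to self on the chlorobutadiene plus fumaronitrile fork. Start with what the drawings say. The diene `Cl/[CH:7]=[CH:9]/[CH:6]=[CH2:5]` is a four-carbon chain C5, C6, C9, C7. C5 is a plain methylene end, and C7 carries the chlorine. The dienophile `N#C/[CH:2]=[CH:4]/C#N` has one cyano group on C2 and one on C4, on opposite sides of the C2-C4 double bond. Every reacting carbon except C5, C6 and C9 has a heteroatom group attached directly.

The bond changes are identical on both paths. C5-C2 forms and C7-C4 forms, which closes a six-membered carbocycle. C5-C6 drops to a single bond, C9-C7 drops to a single bond, C2-C4 drops to a single bond, and C6-C9 rises to a double bond. At the saddle point the reacting atoms form a ring of six atoms on either path. The fork is purely in the configuration at C7 relative to C4: path 1 ends at `N#C[C@H]1[C@H](Cl)C=CC[C@@H]1C#N`, path 2 at `N#C[C@H]1[C@@H](Cl)C=CC[C@@H]1C#N`. The two cyano groups keep their mutual arrangement from the dienophile in both products.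

What would one guess from the drawings alone? The forecaster reasoned that path 1 puts the chlorine and the neighbouring cyano group on C4 trans, and that path 2 puts them cis. It reasoned that the chlorine would make C5 the nucleophilic terminus, so the C5 end should be where the fragments come close. The forecaster argued that a cyano group lying toward the diene should gain its stabilising contact at that close end, and that path 1 would place it there. Path 2 was expected to bring the C4 cyano group and the chlorine into close quarters as the ring closes. The forecaster also thought that the trans product should be the more comfortable ring, and that some of this would show at the saddle point. The forecaster expected that path 1 would have the lower barrier.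

Conventions for the energies: the level is ωB97M-V/def2-TZVP//B3LYP-D3(BJ)/def2-SVP in the gas phase and the energies are given in electronic energy, unless something else is named; a barrier is counted from the separated molecules. On the barriers, the blind forecast that path 1 would have the lower barrier does not hold: the barrier in electronic energy above the separated molecules at ωB97M-V/def2-TZVP//B3LYP-D3(BJ)/def2-SVP in the gas phase on path 2, 16.9 kcal/mol, and that on path 1, 16.8 kcal/mol, are about the same. As for the gap itself, the barrier in electronic energy above the separated molecules at ωB97M-V/def2-TZVP//B3LYP-D3(BJ)/def2-SVP in the gas phase of path 1 and that of path 2 lie 0.1 kcal/mol apart, which counts as about the same.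

Now the geometries, one path at a time. The optimised saddle point shows lengths of 2.15 Å for C5-C2 and 2.34 Å for C7-C4 at the transition state of path 1. For the other approach the calculation finds lengths of 2.22 Å for C5-C2 and 2.27 Å for C7-C4 at the transition state of path 2. Bond by bond across the fork: C5-C2 at the transition state of path 1, 2.15 Å, is shorter than that bond at the transition state of path 2, 2.22 Å, and C7-C4 at the transition state of path 1, 2.34 Å, is longer than that bond at the transition state of path 2, 2.27 Å.

How far have the new bonds come? A convention before anything else: the bond orders are of Wiberg's kind, in the IAO basis, at B3LYP-D3(BJ)/def2-SVP. In terms of mean progress, the mean share of their change in bond order that the two forming bonds have made at the transition state of path 2, 36%, and that at the transition state of path 1, 36%, are about the same. On the position along the path, the transition state is early in both paths. For the balance between the two new bonds, C5-C2 and C7-C4 are about equally far along at the transition state of path 2. The single-number measure of that balance: the synchronicity at the transition state of path 1, 0.87, is smaller than that at the transition state of path 2, 0.94.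

Product side, for completeness: the reaction energy in electronic energy between the separate, relaxed molecules of the two sides at ωB97M-V/def2-TZVP//B3LYP-D3(BJ)/def2-SVP in the gas phase on path 2, -46.1 kcal/mol, and that on path 1, -45.6 kcal/mol, are about the same. Checking the barriers at the level of the geometry as well, the barrier in electronic energy above the separated molecules at B3LYP-D3(BJ)/def2-SVP in the gas phase on path 2, 11.2 kcal/mol, and that on path 1, 11.0 kcal/mol, are about the same. Bottom line for my summary card: path 1 and path 2 lie too close to name a winner.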